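Nothing is granted until a number backs it. Start at the reactant end, where two separate molecules lie side by side: `[CH2:4]=[O+:7][O-:1]` and `O=[N+]([O-])/[CH:6]=[CH:2]/C1CC1`. The small partner is a chain of three heavy atoms, a methylene carbon C4 drawn with a double bond to the positively charged O7, which in turn carries the negatively charged O1. The other partner is an alkene, C6 and C2, with a nitro group on C6 and a cyclopropyl ring on C2.

The product is `O=[N+]([O-])[C@@H:6]1[O:1][O:7][CH2:4][C@H:2]1C1CC1`. Reading it against the reactants tells what has to happen. C4-C2 forms, O1-C6 forms, and a ring of five atoms with two neighbouring oxygens results. C4-O7 drops to a single bond, and C2-C6 drops to a single bond. The calculation follows the exo arrangement of the two partners.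

That is all the drawings settle. What remains open? How tall is the barrier? Where on the path does the transition state lie? Does the ring close in a single sweep, or is there a resting place on the way? And how far has each new bond come at a given point?

Two conventions are needed to ask this properly. On the bonds, bond orders are Wiberg bond orders in the IAO basis. On the energies, energies are given in electronic energy at B3LYP-D3(BJ)/def2-SVP in the gas phase, unless something else is named, and a barrier is counted from the complex of the two partners.

Now walk the path. The thing to look at near its start is the pair of gaps that the new bonds must close, and what the system costs there: at 2% of the stretch of the path in which the bonds change the electronic energy at B3LYP-D3(BJ)/def2-SVP in the gas phase is 1.0 kcal/mol above the complex of the two partners, with C4-C2 at 2.63 Å (bond order 0.10), O1-C6 at 2.50 Å (0.09).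

Next to be known is the location of the top. In the calculation, the transition state lies at 28% of the stretch of the path in which the bonds change. A position alone is not a judgement, and the judgement is this: judged by how far the bond changes have come, the transition state is early.

What about a resting place between the two bond formations? As computed, the path runs in one stage.

A sceptic then wants each new bond marked separately. For the carbon-carbon contact, C4-C2 is half changed at 47% of the stretch of the path in which the bonds change. For the oxygen-carbon contact, O1-C6 is half changed at 57% of that stretch.

Beyond the top, the same two distances and their bond orders are again what to watch, now with the energy counted on the other side of the starting complex: at 77% of the stretch of the path in which the bonds change the electronic energy at B3LYP-D3(BJ)/def2-SVP in the gas phase is 25.7 kcal/mol below the complex of the two partners, with C4-C2 at 1.69 Å (bond order 0.88), O1-C6 at 1.78 Å (0.77).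

The remaining question is the height of the top itself. The path's own geometry level yields a 2.2 kcal/mol barrier in electronic energy above the complex of the two partners at B3LYP-D3(BJ)/def2-SVP in the gas phase. One method is one opinion, and a second one on the same geometries returns a 3.6 kcal/mol barrier in electronic energy above the complex of the two partners at ωB97M-V/def2-TZVP//B3LYP-D3(BJ)/def2-SVP in the gas phase.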